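`CCn1nccc1Oc1cc([CH2:1][C@H:4]2[CH2:3][CH2:6][C@H:5]([OH:2])[CH2:7][CH2:8]2)cnc1NC(=O)NC`

The part that moves is the six-membered carbon ring C4-C3-C6-C5-C7-C8, sitting on one arm of this molecule: `CCn1nccc1Oc1cc([CH2:1][C@H:4]2[CH2:3][CH2:6][C@H:5]([OH:2])[CH2:7][CH2:8]2)cnc1NC(=O)NC`

No bond forms or breaks: this is a cyclohexane ring passing out of its chair.

Walking round the ring, C4 and C5 face each other across it, and they carry its only substituents: C4 holds the methylene C1, and C5 holds the hydroxyl oxygen O2. C3, C6, C7 and C8 are bare methylene groups. From C1 the chain runs straight onto a pyridine ring, and that ring also carries a urea with a methyl end and an ether oxygen leading to a pyrazole with an ethyl group on nitrogen. All of that aromatic baggage hangs off C1, outside the moving ring.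

A neural network potential named OrbMol v2 yielded the energies and coordinates.

Notes to self, before reading any numbers. Where do C1 and O2 point in the starting ring? What shape does the ring reach at the far end of this step? Does the puckering change along the way? How much energy does the trip cost, and where does the end sit against the start?

Start with the shapes. In the chair, C1 on C4 is equatorial and O2 on C5 is equatorial. The two minima are a chair and a twist-boat.

The potential stands in for ωB97M-V/def2-TZVPD.

The ring's puckering amplitude is 0.58 Å in the chair, 0.58 Å in the transition state and 0.78 Å in the twist-boat.

Barriers count from the first minimum, in gas-phase electronic energy, except where stated.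

The path from the chair to the twist-boat crosses a saddle point 11.4 kcal/mol above the start in electronic energy.

The barrier is that of a single initial conformer.

The end lies 5.8 kcal/mol above the start in electronic energy. The twist-boat sits behind a barrier of 5.6 kcal/mol in electronic energy for the way back. Thermal terms added to the sums give 11.7 kcal/mol as the free energy of activation at 298 K (low modes treated after Grimme). In free energy at 298 K, end minus start is 6.0 kcal/mol.

The opposite chair lies beyond this step and was not computed.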